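The starting molecule is an oxime whose imine carbon carries a methyl group and a primary amide group, and whose nitrogen carries a hydroxyl group. The whole step reads `C/[C:4](=[N:9]/[OH:6])[C:3](N)=O>>C[C:4]#[N:9].N[C:3](=O)[OH:6]`. The products as drawn are a nitrile and a carbamic acid. On the way C3-O6 forms, while C3-C4 breaks and O6-N9 breaks.

The reacting atoms close a ring of four atoms at the transition state, and at the product end of the path the product molecules lie side by side in one complex.

Reactant end of the path, transition state, product end: in that order, the Wiberg orders (IAO basis, at B3LYP-D3(BJ)/def2-SVP) of the bonds that change: C3-O6 0.01, 0.55, 1.09; C3-C4 0.95, 0.64, 0.00; O6-N9 1.03, 0.46, 0.03; C4-N9 1.81, 2.12, 2.84.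

O6-N9 joins the hydroxyl oxygen to the oxime nitrogen, and C3-C4 joins the amide carbon to the imine carbon. In the calculation, among the bonds that form or break the one furthest along at the transition state is O6-N9, which breaks, at 57% of its change in bond order; the one least far along is C3-C4, which breaks, at 32%.

Over the bonds that form or break (C3-O6, C3-C4 and O6-N9), and not over those that only change their order, the synchronicity at the transition state comes to 0.85; at 1 all of them would have gone through the same share of their change in bond order.

C3-O6 is the link between the amide carbon and the hydroxyl oxygen, two atoms that share no bond in the oxime as drawn. C3-O6 makes up 39% of the stretching of the three forming and breaking bonds in the transition state's imaginary mode (706i cm-1): the largest share.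

Atom by atom, the IAO charge, at B3LYP-D3(BJ)/def2-SVP, in e at the reactant end of the path, the transition state, the product end: C3 0.40, 0.52, 0.59; C4 0.09, 0.12, 0.20; N9 -0.11, -0.09, -0.27; O6 -0.41, -0.51, -0.49.

C3 is the carbonyl carbon of the amide group, with the amino nitrogen and the carbonyl oxygen beside it on both sides of the arrow. By the computed charges, on the way to the transition state C3 has become more positive by 0.12 e: the largest such shift among the labelled atoms.

Reactant end of the path, transition state, product end: in that order, the sum of the Wiberg orders of the changing bonds that end at one atom: C3 (C3-O6 and C3-C4): 0.96, 1.19, 1.09, the transition state's the highest of the three.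

For the passage of the hydroxyl group from nitrogen to the amide carbon the calculation finds a barrier of 59.4 kcal/mol in electronic energy above the minimum at the reactant end of the path at ωB97M-V/def2-TZVP//B3LYP-D3(BJ)/def2-SVP in the gas phase.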